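`COc1ccc([C:6]#[N+:4][S-:2])cc1.C[C:1]#[C:7]Br>>COc1ccc(-[c:6]2[n:4][s:2][c:7](Br)[c:1]2C)cc1`

`Fc1ccccc1[C:6]#[N+:4][S-:2].C[C:1]#[C:7]Br>>C[c:1]1[c:6](-c2ccccc2F)[n:4][s:2][c:7]1Br`

The pair shown is made of two reactions of a single class: from left to right as drawn, a 1,3-dipolar cycloaddition of a nitrile sulfide to an alkyne each time.

One change separates the two drawings: the group on C6 is 4-methoxyphenyl in the 4-methoxyphenyl member and 2-fluorophenyl in the 2-fluorophenyl member. In both members the left-hand side holds two molecules. One is the nitrile sulfide: C6 is triple-bonded to N4, N4 is single-bonded to S2, and the formal plus charge sits on N4, the formal minus charge on S2. The other is the alkyne, with C1 triple-bonded to C7, a methyl group on C1 and a bromine on C7.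

The right-hand side is one molecule, and it has a five-membered ring holding a nitrogen and a sulfur atom as neighbours. The ring atoms in sequence are C6, N4, S2, C7, C1, and the formal charges are gone. Two bonds are new: C6-C1 forms, joining the aryl-bearing carbon to the methyl-bearing carbon, and S2-C7 forms, joining the sulfur to the bromine-bearing carbon. The two triple bonds are gone: C6-N4 and C1-C7 each stand as a ring bond on the right-hand side.

On both sides the aryl ring is bonded directly to C6, an atom whose bonds change. The methoxy group stands on the ring carbon opposite the one bonded to C6. The fluorine stands on the ring carbon right next to that one.

Both reaction energies are defined alike: the difference between the separate, relaxed molecules of the two sides, with the left-hand side subtracted; a difference of 1.0 kcal/mol or less is too close to call; above that, the lower reaction energy is the more negative or less positive one; the reaction energies compared come from the single level B3LYP-D3(BJ)/def2-SVP, for the gas phase; the structures of reactants and products were optimised once, at B3LYP-D3(BJ)/def2-SVP, and their harmonic frequencies come from that level too; the zero-point-corrected energy of a molecule is its electronic energy together with what its harmonic vibrations hold at absolute zero.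

The 4-methoxyphenyl member has a reaction energy of -78.8 kcal/mol in electronic energy, the 2-fluorophenyl member one of -80.7 kcal/mol: a difference of 1.9 kcal/mol, and the 2-fluorophenyl member lies lower.

In the zero-point-corrected energy, -75.1 kcal/mol is computed as the reaction energy of the 4-methoxyphenyl member, -77.1 kcal/mol as that of the 2-fluorophenyl member; the two differ by 2.0 kcal/mol, with the 2-fluorophenyl member the lower.

On paper, the 2-fluorophenyl member's reaction forwards and the 4-methoxyphenyl member's backwards add up to an exchange, whose energy is the 2-fluorophenyl member's reaction energy less the 4-methoxyphenyl member's.

The step from electronic energy to the zero-point-corrected energy changes the reaction energy of the 4-methoxyphenyl member by +3.7 kcal/mol and that of the 2-fluorophenyl member by +3.6 kcal/mol; with its sign, the difference is -1.9 kcal/mol before and -2.0 kcal/mol after the change, 0.1 kcal/mol apart.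

From 281 reactions of this class 363 pairs were formed and counted: one reaction energy shifts by 4.0 kcal/mol and a pair's difference by 0.1 kcal/mol (median sizes); in eight pairs out of ten the difference changes by 0.3 kcal/mol at most; ranking is possible in electronic energy for 186 pairs: in the zero-point-corrected energy the ranking comes out the same in 178, opposite in none, too close to call in 8; this pair is part of that count.

For one more pair from the class, carry the difference in electronic energy over unchanged; eight times out of ten the difference in the zero-point-corrected energy lies within 0.3 kcal/mol of that; the ranking is kept in 178 of 186 ranked pairs; one reaction energy alone shifts by 4.0 kcal/mol in the median, at least double the 0.1 kcal/mol of a difference; agreement between the two settings is counted; the accuracy of the harmonic treatment is a separate matter.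

This pair's own difference changes by 0.1 kcal/mol between the two settings, within the rule's 0.3 kcal/mol; and the 2-fluorophenyl member keeps the lower reaction energy from electronic energy to the zero-point-corrected energy.

How often such an estimate holds was counted on some computed cases of the class; for further cases it may hold less often.

On the same geometries the more reliable ωB97M-V/def2-TZVP gives electronic reaction energies of -86.0 kcal/mol for the 4-methoxyphenyl member and -88.7 kcal/mol for the 2-fluorophenyl member.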